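Let us begin with the ring of atoms in which the bonds change, and for that we put the whole step on the board: `COC(=O)[C:8]1=[CH:5]C[CH:9]=[CH:6]1.c1coc([CH:3]=[O:1])n1>>COC(=O)[C:8]1=[CH:6][C@H:9]2C[C@@H:5]1[O:1][C@@H:3]2c1ncco1`. On the left, one five-membered ring carries the ester group on C8. It has a double bond between C8 and C5 and another between C9 and C6, and the single bond C6-C8 joins the two. The partner brings the carbonyl group C3-O1, attached to a second five-membered ring. Two bonds form, C9-C3 and C5-O1. C6-C8 rises to a double bond, while C9-C6, C8-C5 and C3-O1 each drop to a single bond. At the saddle point the reacting atoms C9, C6, C8, C5, O1 and C3 form a ring of six atoms, and the transition state is exo.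

The step drawn here, read from left to right, is a hetero-Diels-Alder reaction of a diene with a heterodienophile.

The saddle point and the minima on both sides were optimised at B3LYP-D3(BJ)/def2-SVP in the gas phase, and every other level we use is a single point on those geometries. What does going to another level do to the barrier of this one saddle point? How high is the barrier at each level? And what does each level give for the reaction energy?

We fix our convention before any energy: the setting, unless another is named: electronic energy, B3LYP-D3(BJ)/def2-SVP, the gas phase, with a barrier measured from the separated molecules.

We start with the level that shares the basis set of the geometry's own level: in electronic energy in the gas phase, the change from B3LYP-D3(BJ)/def2-SVP to B3LYP/def2-SVP//B3LYP-D3(BJ)/def2-SVP raises the barrier, counted from the separated molecules, by 7.7 kcal/mol. Next the basis set changes while the functional stays: in electronic energy in the gas phase, the change from B3LYP-D3(BJ)/def2-SVP to B3LYP-D3(BJ)/def2-TZVP//B3LYP-D3(BJ)/def2-SVP raises the barrier, counted from the separated molecules, by 4.2 kcal/mol. Then we take a different functional with its own basis set: in electronic energy in the gas phase, the change from B3LYP-D3(BJ)/def2-SVP to M06-2X/6-311+G(d,p)//B3LYP-D3(BJ)/def2-SVP raises the barrier, counted from the separated molecules, by 2.5 kcal/mol. Last comes another functional: in electronic energy in the gas phase, the change from B3LYP-D3(BJ)/def2-SVP to ωB97X-D/def2-TZVP//B3LYP-D3(BJ)/def2-SVP raises the barrier, counted from the separated molecules, by 6.5 kcal/mol.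

Now the barriers themselves, with the geometry's own level in front and the others in the order we just took: keeping the structures of the saddle point and of the minima on both sides as B3LYP-D3(BJ)/def2-SVP gave them, the barrier in electronic energy above the separated molecules in the gas phase is 14.5 kcal/mol at B3LYP-D3(BJ)/def2-SVP, 22.2 kcal/mol at B3LYP/def2-SVP, 18.7 kcal/mol at B3LYP-D3(BJ)/def2-TZVP, 17.0 kcal/mol at M06-2X/6-311+G(d,p) and 21.0 kcal/mol at ωB97X-D/def2-TZVP.

We turn to the two sides of the step as relaxed molecules. Our opening entry for the reaction energy is a reaction energy of -9.7 kcal/mol at B3LYP-D3(BJ)/def2-SVP in the gas phase, in electronic energy, between the separate, relaxed molecules of the two sides. In the same order of levels we write down a reaction energy of -2.8 kcal/mol at B3LYP/def2-SVP//B3LYP-D3(BJ)/def2-SVP in the gas phase, in electronic energy, between the separate, relaxed molecules of the two sides. The next line on the board carries a reaction energy of -3.4 kcal/mol at B3LYP-D3(BJ)/def2-TZVP//B3LYP-D3(BJ)/def2-SVP in the gas phase, in electronic energy, between the separate, relaxed molecules of the two sides. Then come a reaction energy of -12.8 kcal/mol at M06-2X/6-311+G(d,p)//B3LYP-D3(BJ)/def2-SVP in the gas phase, in electronic energy, between the separate, relaxed molecules of the two sides and a reaction energy of -9.6 kcal/mol at ωB97X-D/def2-TZVP//B3LYP-D3(BJ)/def2-SVP in the gas phase, in electronic energy, between the separate, relaxed molecules of the two sides.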